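`CC[S@@:8](=O)CC#N.Clc1ccc([C:1](=[O:6])[O:7][OH:5])cc1`

S8-O5, H5-O6, O5-H5 and O5-O7: these are the bonds to be made and broken in `CC[S@@:8](=O)CC#N.Clc1ccc([C:1](=[O:6])[O:7][OH:5])cc1>>CC[S@@:8](=O)(CC#N)=[O:5].Clc1ccc([C:1]([OH:6])=[O:7])cc1`. As drawn, from left to right, this step is an oxidation of a sulfoxide to a sulfone by a peracid.

Which of these bonds are new, and which are lost? S8-O5 and H5-O6 form. O5-H5 and O5-O7 break.

What does the sulfur carry? In the sulfoxide, S8 holds three groups as drawn: an ethyl group, an oxygen doubly bonded to it, and a cyanomethyl arm, a methylene carbon that bears a cyano group. All three stay on S8 across the arrow. In the sulfone, S8 bears four groups: the ethyl group, the cyanomethyl arm, the oxygen it already had, and O5.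

What does the peracid carry? A benzene ring bears chlorine at one position and C1 at the position para to it. C1 is double-bonded to O6 and single-bonded to O7. O7 is joined to O5, and O5 to H5. Read along the bonds, the line from O6 runs through C1 and O7 to O5 and ends at H5.

Where do O5 and H5 go? O5 leaves O7 and ends on S8 as the new oxygen of the sulfone. H5 leaves O5 and ends on O6.

What becomes of the acid end? O7 stays on C1, and O6 now carries the former H5. In the drawn carboxylic acid, C1-O6 drops to a single bond and O7-C1 rises to a double bond. O6 starts as the carbonyl oxygen, and O7 takes that place in the acid. The ring and its chlorine are untouched as drawn, and so are the cyano group and the ethyl group.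

What stands next to the reacting atoms? Next to S8 stand the methylene carbon of the ethyl group and the methylene carbon that bears the cyano group. Next to C1 stands a ring carbon, and the chlorine is para to that carbon on the ring.

At B3LYP-D3(BJ)/def2-SVP in the gas phase: electronic energies, counted from the complex of the two partners; a bond's progress is the share made of its change in Wiberg bond order between the path's two ends. The barrier comes to 13.7 kcal/mol, the reaction energy to -65.5 kcal/mol. The saddle point has S8-O5 at 2.11 Å (bond order 0.35), H5-O6 at 1.63 Å (bond order 0.15), O5-H5 at 1.01 Å (bond order 0.71) and O5-O7 at 1.80 Å (bond order 0.51).

At the saddle point the four forming and breaking bonds have come 25% of their way on the mean; its class, 47 steps computed alike, has a median of 24%, with eight of ten from 21% to 26%: this step lies at the upper edge of that span, within a point of its end. Cut in two at their median reaction energy, -64.1 kcal/mol, these steps part so: the more downhill half has its saddle points at a median of 23%, the other half at 25%: 2 points apart, the more downhill half the less far along, but step by step the tie is weak (a correlation of +0.46 between reaction energy and progress; under +0.50): in this class the two halves do not part clearly; this step is of the more downhill half. Beside two other classes computed alike, from the most downhill on, each with its median reaction energy and the median of how far the bonds have come at its saddle points: this step's class, 47 steps: -64.1 kcal/mol, 24%; a Diels-Alder reaction of a 2-pyrone with an alkyne, 375 steps: -32.2 kcal/mol, 33%; a sulfoxide syn elimination, 70 steps: +1.4 kcal/mol, 50%. In this step's class the bonds have come within 3 points of the class's median in eight of ten or more of the steps: so much to allow for on a next step of the class. Oxidised sulfur needs a larger basis than def2-SVP. This step's reaction energy is better taken from ωB97M-V/def2-TZVP, which on the same geometries gives -79.0 kcal/mol. At ωB97M-V/def2-TZVP the median reaction energy for this step's class would be about -78 kcal/mol in place of -64.1 kcal/mol. At ωB97M-V/def2-TZVP the median reaction energy for the sulfoxide syn elimination would be about +10 kcal/mol in place of +1.4 kcal/mol.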